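What does it cost to pull dinitrogen out of this ring, and how does the molecule look at the top of that climb? I start from the drawing: `FC(F)(F)C[C@:9]1([F:3])[N:4]=[N:6]1>>FC(F)(F)C[C:9][F:3].[N:4]#[N:6]`. As drawn, from left to right, this step is a loss of dinitrogen from a diazirine to a carbene.

The reactant is a three-membered ring made of one carbon and two nitrogen atoms. The ring carbon, C9, carries F3 and a methylene group, and that methylene group bears the trifluoromethyl group. The two nitrogens, N4 and N6, are joined to each other by a double bond. Two bonds have to break, C9-N4 and C9-N6, and no bond forms as drawn. N4-N6 is drawn double in the ring and triple in the product. C9 is left with two neighbours, F3 and the methylene carbon. That leaves some plain questions. Do the two ring bonds open evenly? Where between reactant and product does the top of the climb lie? Where does the charge go?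

One note on terms comes in here: the charges are IAO charges and the bond orders are of Wiberg's kind, in the IAO basis, at B3LYP-D3(BJ)/def2-SVP.

The path starts with a C9-N4 distance of 1.43 Å at the reactant end of the path and a C9-N6 distance of 1.43 Å. The path has a single stage. Its saddle point has a single imaginary frequency of 539i cm-1. There the optimised structure has C9-N4 at 1.72 Å and C9-N6 at 2.00 Å at the transition state. How do the two bonds share the motion across the top? Of the stretching of the two breaking bonds in the imaginary mode, C9-N4 makes up 41%. The bonding tells the same part of the story in another currency: the bond order of C9-N6 at the transition state, 0.55, is smaller than that of C9-N4, 0.67. As for progress, C9-N4 stands at 31% of its change in bond order at the transition state, and C9-N6 stands at 44% of its change in bond order. On average the two breaking bonds stand at 37% of their change in bond order.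

What of the link between the nitrogens, on its way from double to triple? The structure at the top carries an N4-N6 bond order of 2.36. And C9-F3, drawn single on both sides? Here the calculation has a C9-F3 bond order of 1.04. Where does that place the top of the climb? This is an early transition state.

Now the charge. The ring carbon starts as C9 with a charge of 0.43 e at the reactant end of the path, and the saddle point has C9 with a charge of 0.23 e at the transition state. For the first nitrogen, the path opens with N4 with a charge of -0.08 e at the reactant end of the path and the saddle point has N4 with a charge of 0.01 e at the transition state. The second nitrogen opens with N6 with a charge of -0.08 e at the reactant end of the path and the saddle point has N6 with a charge of -0.06 e at the transition state.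

That brings me to the price. Unless the sentence names something else, read every energy as electronic energy at M06-2X/def2-TZVP on geometries from B3LYP-D3(BJ)/def2-SVP in the gas phase and every barrier as measured from the minimum at the reactant end of the path. The climb to the saddle point comes out as a 39.5 kcal/mol barrier above the minimum at the reactant end of the path, in electronic energy at M06-2X/def2-TZVP//B3LYP-D3(BJ)/def2-SVP in the gas phase. The step closes with a reaction energy that comes to 8.6 kcal/mol between the minima at the two ends of the path, in electronic energy at M06-2X/def2-TZVP//B3LYP-D3(BJ)/def2-SVP in the gas phase.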